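Here is what is on the page: `COC(=O)[CH:4]=[N+:3]=[N-:6].Clc1ccc(C[C:1]#[CH:5])cc1>>COC(=O)[C@@H:4]1[N:3]=[N:6][C:1](Cc2ccc(Cl)cc2)=[CH:5]1`. The diazo carbon C4 carries an ester group and one hydrogen. Next to it sits N3, the middle nitrogen, and N6 is the end of the chain. On the alkyne, C5 is the terminal carbon with its hydrogen, while C1 carries a methylene group leading to a benzene ring with a chlorine para to it. Two bonds form, C4-C5 and N6-C1, so C4, N3, N6, C1 and C5 close a ring of five atoms. C4-N3 drops to a single bond. The triple bond of the alkyne ends up as a ring double bond, and C4 ends up saturated, still holding its ester group and hydrogen.

The step drawn here, read from left to right, is a 1,3-dipolar cycloaddition of a diazo compound to an alkyne.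

What should these groups do to the climb? The forecaster reasoned that the ester group would pull electron density from C4 and lower the frontier orbitals of the diazo unit. The forecaster thought the benzyl arm would give the alkyne only weak help through its saturated linker. It reasoned that the main interaction should run from the filled orbital of the alkyne into the empty orbital of the diazo compound. The forecaster argued that the s-trans ester should stay conjugated and clear of the incoming alkyne. The forecaster inferred a figure for the barrier from these points.

The energy of the step was weighed the same way. The forecaster reasoned that two strong new sigma bonds would outweigh the lost carbon-carbon pi bond. It argued that losing the conjugation between ester and diazo unit should temper the energy released. The forecaster inferred a figure for the reaction energy from that balance.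

Now for numbers. What follows is electronic energy at ωB97M-V/def2-TZVP on geometries from B3LYP-D3(BJ)/def2-SVP in the gas phase, with each barrier counted from the separated molecules, wherever nothing else is named.

How high is the climb? The calculation gives a barrier of 19.2 kcal/mol above the separated molecules, in electronic energy at ωB97M-V/def2-TZVP//B3LYP-D3(BJ)/def2-SVP in the gas phase.

The blind forecast of 21.0 kcal/mol for the barrier in electronic energy above the separated molecules at ωB97M-V/def2-TZVP//B3LYP-D3(BJ)/def2-SVP in the gas phase lies 1.8 kcal/mol over the calculated value and counts as a hit.

That figure depends on the method chosen to quote it. For a chemist deciding whose number to cite, one set of structures, the saddle point and the minima on both sides as optimised at B3LYP-D3(BJ)/def2-SVP, gives a barrier in electronic energy above the separated molecules in the gas phase of 14.3 kcal/mol at B3LYP-D3(BJ)/def2-SVP, 23.7 kcal/mol at B3LYP/6-31G(d), 22.1 kcal/mol at M06-2X/def2-TZVP, 19.6 kcal/mol at ωB97X-D/6-311+G(d,p) and 19.2 kcal/mol at ωB97M-V/def2-TZVP.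

Each of those can be read against the method that made the geometries. Take the first comparison: set against B3LYP-D3(BJ)/def2-SVP, B3LYP/6-31G(d)//B3LYP-D3(BJ)/def2-SVP raises the barrier, counted from the separated molecules, by 9.4 kcal/mol; both barriers are in electronic energy in the gas phase. A second method on the same structures goes the same way to read: set against B3LYP-D3(BJ)/def2-SVP, M06-2X/def2-TZVP//B3LYP-D3(BJ)/def2-SVP raises the barrier, counted from the separated molecules, by 7.8 kcal/mol; both barriers are in electronic energy in the gas phase. The third comparison completes the set: set against B3LYP-D3(BJ)/def2-SVP, ωB97X-D/6-311+G(d,p)//B3LYP-D3(BJ)/def2-SVP raises the barrier, counted from the separated molecules, by 5.3 kcal/mol; both barriers are in electronic energy in the gas phase.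

Last comes a solvent around the molecules, two solvents with two models each. The barrier, counted from the separated molecules, rises by 2.5 kcal/mol on the way from the gas phase into a conductor-like polarizable continuum model of acetonitrile, at B3LYP-D3(BJ)/def2-SVP, in electronic energy. With the second model for that solvent, the barrier, counted from the separated molecules, rises by 1.5 kcal/mol on the way from the gas phase into the SMD (solvation model based on density) continuum model of acetonitrile, at B3LYP-D3(BJ)/def2-SVP, in electronic energy. Turning to the other solvent, the barrier, counted from the separated molecules, rises by 1.4 kcal/mol on the way from the gas phase into a conductor-like polarizable continuum model of toluene, at B3LYP-D3(BJ)/def2-SVP, in electronic energy. With its second model, the barrier, counted from the separated molecules, moves by 0.9 kcal/mol on the way from the gas phase into the SMD (solvation model based on density) continuum model of toluene, at B3LYP-D3(BJ)/def2-SVP, in electronic energy: the two values count as about the same.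

That leaves where the step leads. The step has a reaction energy that comes to -49.0 kcal/mol between the separate, relaxed molecules of the two sides, in electronic energy at ωB97M-V/def2-TZVP//B3LYP-D3(BJ)/def2-SVP in the gas phase.

The blind forecast of -42.0 kcal/mol for the reaction energy in electronic energy between the separate, relaxed molecules of the two sides at ωB97M-V/def2-TZVP//B3LYP-D3(BJ)/def2-SVP in the gas phase lies 7.0 kcal/mol over the calculated value.

The path has a reaction energy that comes to -42.2 kcal/mol between the minima at the two ends of the path, in electronic energy at ωB97M-V/def2-TZVP//B3LYP-D3(BJ)/def2-SVP in the gas phase.

The calculation adds a reaction energy that comes to -37.8 kcal/mol between the minima at the two ends of the path, in electronic energy at B3LYP-D3(BJ)/def2-SVP in the gas phase.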